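Student: In `[H]/N=[C:7](/N)[C:8](=C)[CH:2]=[O:5]>>[H]/N=[C:7](/N)[O:5][CH:2]=[C:8]=C`, where along the path does the top of the climb lie, and how high is it?

Let us begin with what the drawing shows. In the reactant `[H]/N=[C:7](/N)[C:8](=C)[CH:2]=[O:5]`, C7 is the carbon of an amidine group. It carries an imine nitrogen and an amino nitrogen, and its third neighbour is C8. C8 in turn bears a terminal methylene group through a double bond and is joined to the aldehyde carbon C2, whose oxygen is O5. In the product `[H]/N=[C:7](/N)[O:5][CH:2]=[C:8]=C`, the amidine carbon sits on oxygen, and the carbon chain has become an allene. So the bookkeeping is short. C7-C8 breaks. C7-O5 forms. C8-C2 rises to a double bond. C2-O5 drops to a single bond. The reacting atoms C7, C8, C2 and O5 form a ring of four atoms at the transition state.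

What would one expect from these structures alone? The forecaster reasoned that a shift of a trigonal carbon across three atoms would normally be costly. It thought that the two nitrogen atoms on C7 could support positive charge there, and that the rest of the molecule could carry negative charge toward O5. The forecaster concluded that C7-C8 should therefore change before C7-O5. It reasoned that the gas phase would give no help to separated charge, so the barrier was expected to remain considerable though softened by the migrating group. The forecaster judged that the allene product would be less stable than the conjugated reactant, and that this should push the transition state late. It pictured a single passage, with no intermediate expected on the way.

Now we walk the path. Two conventions come beforehand. On energies, the level is B3LYP-D3(BJ)/def2-SVP in the gas phase and the energies are given in electronic energy, unless something else is named; a barrier is counted from the minimum at the reactant end of the path. On bonds, bond orders are Wiberg bond orders in the IAO basis.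

Look at the start of the stretch, at the distance from C7 to each of its two partners: 2% into the stretch of the path in which the bonds change, the electronic energy at B3LYP-D3(BJ)/def2-SVP in the gas phase stands at 23.1 kcal/mol above the minimum at the reactant end of the path; C7-O5 is 2.41 Å long (bond order 0.01), C7-C8 is 1.63 Å long (0.90).

The next place to look is the top of the profile, again at the same two contacts of C7. There, 59% into that stretch the energy stands at 80.3 kcal/mol; C7-O5 is 1.96 Å long (bond order 0.34), C7-C8 is 2.27 Å long (0.26). The calculation locates the summit plainly: the transition state lies at 59% of the stretch of the path in which the bonds change.

As to your question on height, the path's own level yields an 80.3 kcal/mol barrier in electronic energy above the minimum at the reactant end of the path at B3LYP-D3(BJ)/def2-SVP in the gas phase. Single-point energies on the same geometries give an 84.6 kcal/mol barrier in electronic energy above the minimum at the reactant end of the path at ωB97M-V/def2-TZVP//B3LYP-D3(BJ)/def2-SVP in the gas phase.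

What became of the forecast can now be told, item by item. For the height, the blind forecast of 38.0 kcal/mol for the barrier in electronic energy above the minimum at the reactant end of the path at B3LYP-D3(BJ)/def2-SVP in the gas phase lies 42.3 kcal/mol under the calculated value. Concerning the place of the summit, the blind forecast that the transition state would be late does not hold: judged by how far the bond changes have come, the transition state is central. The forecast that the path would run in one stage holds: the path has a single stage. Turning to the sequence of the two bonds at C7: the forecast that C7-C8 would change before C7-O5 along the path has the numbers leaning its way: they put C7-C8 ahead, though not by enough on every measure for a firm call.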